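`C[C:1]1=[C:3](c2ccc(C#N)cc2)[CH2:6][N:4]=[N:5][CH2:2]1`

Notes to self on the dihydropyridazine. The six-membered ring runs C1, C3, C6, N4, N5, C2. C1 carries a methyl group, C3 carries a phenyl ring with a cyano group at its para position, and these two carbons share the ring's carbon-carbon double bond. C6 and C2 are methylene carbons, C6 bonded to N4 and C2 bonded to N5, and the two nitrogens are doubly bonded to each other.

Drawn out, the step is `C[C:1]1=[C:3](c2ccc(C#N)cc2)[CH2:6][N:4]=[N:5][CH2:2]1>>C[C:1]([C:3](c1ccc(C#N)cc1)=[CH2:6])=[CH2:2].[N:4]#[N:5]`.

The step drawn here, read from left to right, is a retro-Diels-Alder loss of dinitrogen from a 3,6-dihydropyridazine to a diene.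

Two bonds break, C6-N4 and C2-N5, and the two nitrogens leave as dinitrogen. C6-C3 rises to a double bond, C1-C2 rises to a double bond, N4-N5 rises to a triple bond, and C3-C1 drops to a single bond.

How high is the climb to the saddle point? And what becomes of that number with another kind of energy, another level, a continuum medium?

What follows is electronic energy at ωB97M-V/def2-TZVP on geometries from B3LYP-D3(BJ)/def2-SVP in the gas phase wherever nothing else is named, with each barrier counted from the reactant at its lowest located minimum. The calculation gives this step a barrier in electronic energy above the reactant at its lowest located minimum at ωB97M-V/def2-TZVP//B3LYP-D3(BJ)/def2-SVP in the gas phase that comes to 14.5 kcal/mol.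

Now through the kinds of energy. With the zero-point term in, the step shows a barrier in electronic energy with zero-point energy above the reactant at its lowest located minimum at ωB97M-V/def2-TZVP//B3LYP-D3(BJ)/def2-SVP in the gas phase that comes to 12.7 kcal/mol. Enthalpy brings a barrier in enthalpy above the reactant at its lowest located minimum at ωB97M-V/def2-TZVP//B3LYP-D3(BJ)/def2-SVP in the gas phase that comes to 12.8 kcal/mol. Free energy comes next, with a barrier in free energy (harmonic, 1 atm) above the reactant at its lowest located minimum at ωB97M-V/def2-TZVP//B3LYP-D3(BJ)/def2-SVP in the gas phase that comes to 12.7 kcal/mol.

The treatment of low modes after Grimme places each vibration's entropy between that of a harmonic oscillator and that of a free rotor, the softer the vibration the closer to the rotor, while zero-point energy and enthalpy stay harmonic.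

That treatment gives a barrier in free energy (low modes after Grimme, 1 atm) above the reactant at its lowest located minimum at ωB97M-V/def2-TZVP//B3LYP-D3(BJ)/def2-SVP in the gas phase that comes to 12.6 kcal/mol.

Then the standard state. The harmonic free energy carries a barrier in free energy (harmonic, 1 M) above the reactant at its lowest located minimum at ωB97M-V/def2-TZVP//B3LYP-D3(BJ)/def2-SVP in the gas phase that comes to 12.7 kcal/mol. The low-mode version carries a barrier in free energy (low modes after Grimme, 1 M) above the reactant at its lowest located minimum at ωB97M-V/def2-TZVP//B3LYP-D3(BJ)/def2-SVP in the gas phase that comes to 12.6 kcal/mol.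

What does the level do, with the geometries held? Keeping the structures of the saddle point and of the minima on both sides as B3LYP-D3(BJ)/def2-SVP gave them, the barrier in electronic energy above the reactant at its lowest located minimum in the gas phase is 11.4 kcal/mol at B3LYP-D3(BJ)/def2-SVP, 10.7 kcal/mol at B3LYP-D3(BJ)/6-31G(d), 13.4 kcal/mol at M06-2X/6-311+G(d,p), 13.4 kcal/mol at M06-2X/def2-TZVP and 14.5 kcal/mol at ωB97M-V/def2-TZVP. Measured against the geometry's own level, going from B3LYP-D3(BJ)/def2-SVP to B3LYP-D3(BJ)/6-31G(d)//B3LYP-D3(BJ)/def2-SVP, in electronic energy in the gas phase, moves the barrier, counted from the reactant at its lowest located minimum, by 0.7 kcal/mol, which counts as about the same. Next, going from B3LYP-D3(BJ)/def2-SVP to M06-2X/6-311+G(d,p)//B3LYP-D3(BJ)/def2-SVP, in electronic energy in the gas phase, raises the barrier, counted from the reactant at its lowest located minimum, by 2.0 kcal/mol. Likewise, going from B3LYP-D3(BJ)/def2-SVP to M06-2X/def2-TZVP//B3LYP-D3(BJ)/def2-SVP, in electronic energy in the gas phase, raises the barrier, counted from the reactant at its lowest located minimum, by 2.0 kcal/mol.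

Last, what does a continuum medium do to the number? Going from the gas phase to a conductor-like polarizable continuum model of toluene at B3LYP-D3(BJ)/def2-SVP, in electronic energy, raises the barrier, counted from the reactant at its lowest located minimum, by 1.2 kcal/mol. The second model gives this: going from the gas phase to the SMD (solvation model based on density) continuum model of toluene at B3LYP-D3(BJ)/def2-SVP, in electronic energy, raises the barrier, counted from the reactant at its lowest located minimum, by 1.8 kcal/mol. For the other solvent, going from the gas phase to a conductor-like polarizable continuum model of acetonitrile at B3LYP-D3(BJ)/def2-SVP, in electronic energy, raises the barrier, counted from the reactant at its lowest located minimum, by 2.2 kcal/mol. Its second model completes the set: going from the gas phase to the SMD (solvation model based on density) continuum model of acetonitrile at B3LYP-D3(BJ)/def2-SVP, in electronic energy, raises the barrier, counted from the reactant at its lowest located minimum, by 3.1 kcal/mol.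

Where does the step lead? The path ends with a reaction energy of -30.9 kcal/mol in electronic energy between the minima at the two ends of the path at B3LYP-D3(BJ)/def2-SVP in the gas phase. The step also shows a reaction energy of -35.8 kcal/mol in electronic energy between the minima at the two ends of the path at ωB97M-V/def2-TZVP//B3LYP-D3(BJ)/def2-SVP in the gas phase.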